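Look at the reaction as drawn, and start with what sits on the reacting atoms: `N#Cc1cccc([C@@H:9]2[CH2:3][C:6](=O)[O:5]2)c1>>N#Cc1cccc([CH:9]=[CH2:3])c1.O=[C:6]=[O:5]`. The step drawn here, read from left to right, is a loss of carbon dioxide from a beta-lactone ([2+2] cycloreversion to an alkene).

What do you see at C9? You see one hydrogen, the ring oxygen O5, the methylene carbon C3, and a benzene ring that carries a cyano group meta to C9. C9 is also a stereocentre as drawn. And what about its neighbour? C3 carries two hydrogens and links C9 to the carbonyl carbon C6, which holds its exocyclic oxygen and is bonded to O5. The atoms C9, C3, C6 and O5 make up a four-membered ring.

Which bonds change? Two ring bonds break, C3-C6 and C9-O5. C3-C9 rises to a double bond, and this gives the alkene, with the benzene ring on C9 and a terminal methylene at C3. O5-C6 rises to a double bond as well, and this gives carbon dioxide, with C6 between its two oxygens.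

One level serves throughout, B3LYP-D3(BJ)/def2-SVP, and the energies are electronic; the geometries are those optimised in the gas phase, and a solvent model enters by single-point energies on them; every barrier is taken from the reactant at its lowest located minimum. This step's barrier stands at 34.2 kcal/mol in the gas phase and at 29.0 kcal/mol in a conductor-like polarizable continuum model of acetonitrile, and the shift is -5.2 kcal/mol. Taking the 172 counted steps of the class together, the same change of medium shifts the barrier by -4.1 kcal/mol in the median, and by -6.8 kcal/mol to -0.6 kcal/mol in eight of ten; this step is one of the counted; it lies within that span. As for a further step of this class, the barrier in the gas phase less 4.1 kcal/mol serves as the estimate of the one in the conductor-like model of acetonitrile, plus or minus 3.5 kcal/mol, the span's greatest distance from the median; such a margin leaves the continuum model's own error aside; the margin of this class is larger than half of its median shift (3.5 kcal/mol against 4.1 kcal/mol): in eight of ten counted steps the barrier shifts the same way, by -6.8 kcal/mol at one end and -0.6 kcal/mol at the other. Worked through for this step, 34.2 kcal/mol less 4.1 kcal/mol equals 30.1 kcal/mol, and the calculation in the conductor-like model of acetonitrile has 29.0 kcal/mol, so that 1.1 kcal/mol lies between the two, inside the margin; the barrier in the gas phase, left as it is, lies 5.2 kcal/mol from the value computed in the conductor-like model of acetonitrile.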